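What can I read off this imine and the dienamine drawn from it, and how far does the calculation take me beyond the drawing?

Take the groups on the reacting atoms in `C/[C:8]([CH3:4])=[CH:5]/[CH:9]=[N:1]/c1ccc([N+](=O)[O-])cc1>>C[C:8](=[CH2:4])/[CH:5]=[CH:9]\[NH:1]c1ccc([N+](=O)[O-])cc1`. The hydrogen H4 stands on C4, the carbon of one of the two methyl groups on C8. The nitrogen N1 carries a para-nitrophenyl ring.

The step drawn here, read from left to right, is a [1,5] sigmatropic shift of hydrogen from a methyl group, cis to the imine carbon and facing the lone pair of nitrogen, to the nitrogen of a 1-azadiene, giving a dienamine.

On the left stands the azadiene `CC(C)=C/C=N/c1ccc([N+](=O)[O-])cc1`, with C9 as its imine carbon and N1 as its imine nitrogen. The imine is drawn trans across C9-N1, with the para-nitrophenyl ring opposite C5. On the right stands the dienamine `[CH2:4]=[C:8](C)/[CH:5]=[CH:9]\[NH:1]c1ccc([N+](=O)[O-])cc1`, where C4 is a terminal methylene carbon and N1 is a secondary amine nitrogen. It is drawn with C8 and N1 cis across C5-C9.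

The H4-N1 bond is new on the product side, and the H4-C4 bond is gone. C4 holds three hydrogens on the left and two on the right, while N1 holds none on the left and one on the right. Along the chain of heavy atoms from C4 to N1, C4-C8 rises to a double bond, C8-C5 drops to a single bond, C5-C9 rises to a double bond, and C9-N1 drops to a single bond.

Geometries, harmonic frequencies and energies are all computed at B3LYP-D3(BJ)/def2-SVP in the gas phase; throughout this class one molecule becomes another; each reaction energy is the difference between the reactant and the product, each at its lowest located minimum: what the product side has, less what the reactant side has; free energies are for ideal gases at 298.15 K, each species at 1 atm. The correction of this step is +1.0 kcal/mol: its reaction energy is 0.6 kcal/mol in electronic energy and 1.6 kcal/mol in free energy. The entropy term alone comes to +0.3 kcal/mol: as many molecules leave as entered, and what changes is mostly vibration; beside the entropy term stands +0.7 kcal/mol of zero-point energy and thermal enthalpy. Class aside, over 14,077 computed steps in which one molecule becomes another, none larger than 26 non-hydrogen atoms, the correction has a median of 0.0 kcal/mol, and four in five lie between -1.7 kcal/mol and +2.8 kcal/mol; without a class to go by, the estimate is the electronic reaction energy itself, give or take 2.8 kcal/mol. Within the class, over 71 counted steps, the correction has its median at +1.2 kcal/mol; +0.7 kcal/mol to +2.0 kcal/mol holds four of five; the step told here stands inside that range. On a further step of the class the estimate of the reaction energy in free energy is its electronic reaction energy plus 1.2 kcal/mol, give or take 0.8 kcal/mol (how far that range reaches from its median); the margins told here describe the correction's spread, not the reaction energy's accuracy. Worked on this step, the rule by the count of molecules keeps 0.6 kcal/mol; computed: 1.6 kcal/mol; 1.0 kcal/mol apart, inside the count's margin of 2.8 kcal/mol. By the class's rule the estimate is 0.6 kcal/mol plus 1.2 kcal/mol, or 1.8 kcal/mol: a gap of 0.2 kcal/mol to the computed 1.6 kcal/mol, inside that rule's margin of 0.8 kcal/mol; the nearer estimate is the class's.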